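`Nc1ncnc2c1[c:1]([I:2])nn2[C@H]1C[C@H](O)[C@@H](CO)O1.[Cu:6]<-1([N:5]2CCCC2=[O:3])<-[NH](C)CC[NH:4]1C`

The groups around copper Cu6 open the reading of this step, in which a copper complex meets an iodinated pyrazolopyrimidine nucleoside: `Nc1ncnc2c1[c:1]([I:2])nn2[C@H]1C[C@H](O)[C@@H](CO)O1.[Cu:6]<-1([N:5]2CCCC2=[O:3])<-[NH](C)CC[NH:4]1C>>[Cu:6]<-1([I:2])([N:5]2CCCC2=[O:3])([c:1]2nn(c3c2c(ncn3)N)[C@@H]2O[C@H](CO)[C@H](C2)O)<-[NH:4](C)CC[NH]1C`. The ligands of Cu6 at the start include dimethylethylenediamine and a deprotonated pyrrolidinone. The source of the energies and structures is OrbMol v2, which is a neural network potential. On the nucleoside, iodine I2 sits on carbon C1 of the fused pyrazole and pyrimidine rings, the pyrimidine ring carries an amino group, and a deoxyribose sugar is attached to a pyrazole nitrogen. The two molecules lie together as one complex at the start. The aryl halide is not yet bound to Cu6 at the start, and its approach is part of the climb. By the drawing, Cu6-C1 and Cu6-I2 form while C1-I2 breaks. As drawn, the step is an oxidative addition of an aryl halide to a neutral copper complex. All three points were computed with paired spins, as a singlet.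

The forecaster saw the structures, the type of step, the method and a remark on the start, but no number. The forecaster judged the metal an electron-rich centre, pushed by the anionic nitrogen N5 and the neutral diamine, and reasoned that its filled orbitals would donate into the antibonding orbital of C1-I2. It expected the electron-poor fused ring and the ready departure of iodide to bring the barrier below that of a plain aryl iodide. Against this, it weighed the tight hold of copper on its electrons and reasoned that the start, held together by hydrogen bonding from the amine hydrogens or by dispersion contact, had to be partly given up. It also noted that nothing around the complex would assist the charge separation at the saddle. It judged the final form a crowded centre with strong Cu6-C1 and Cu6-I2 bonds, one that copper dislikes, and expected an uphill step, softened a little by hydrogen bonding to iodide or O3. From that uphill course, it reasoned that the saddle would be fairly late, with Cu6-C1 almost formed and C1-I2 well stretched.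

The calculation is read first at the breaking bond. At the top C1-I2 measures 2.39 Å; it is 2.07 Å at the outset and 3.15 Å at the finish. At the carbon end of the new pair of bonds, Cu6-C1 is 1.99 Å at the top and 1.88 Å at the finish. At the top Cu6-I2 is 2.55 Å, at the finish 2.54 Å. Angles at copper complete the picture of the metal centre. The angle C1-Cu6-I2 is 62° at the top and 90° at the finish. The angle N5-Cu6-C1 is 94° at the top and 83° at the finish. The ring nitrogen N5 stays attached to copper throughout. Cu6-N5 passes from 1.98 Å at the top to 1.91 Å at the finish. Hydrogen H4 sits on a diamine nitrogen, and O3 is the carbonyl oxygen of the pyrrolidinone ring. At the top the distance H4···O3 comes to 1.8 Å; it is 2.1 Å at the outset and 1.9 Å at the finish. OrbMol v2 was fitted to ωB97M-V/def2-TZVPD, and a small network taught at that level on like steps corrected the electronic energies. The electronic energies hold no zero-point energy. Counting starts at the starting minimum, in gas-phase electronic energy. The step requires a climb of 11.4 kcal/mol to the saddle point. Only one starting arrangement and conformer of the partners was followed. Counted from the start, the final form is 3.8 kcal/mol higher.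

The verdicts follow in turn. The forecast of 24.0 kcal/mol for the barrier proved 12.6 kcal/mol too high. For end minus start the forecast stood at 8.0 kcal/mol, 4.2 kcal/mol too high. On Cu6-C1 at the saddle the forecaster named 2.01 Å, which is 0.02 Å too long. The forecast of 2.40 Å for C1-I2 at the transition state turned out 0.01 Å too long.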